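`Cn1cc(C(F)(F)F)[n:5][c:6]1[N:1]=[N+:4]=[N-:3]`

Let us begin with the groups around the reacting atoms. C6 is a ring carbon of a five-membered ring, and it carries the azide chain through N1. On one side of C6 stands N5; on the other stands the ring nitrogen with the methyl group. The neighbour of N5 further round the ring is the carbon with the trifluoromethyl group. Along the chain we read N1, then the middle atom N4, then the end atom N3.

Here is the step on the board: `Cn1cc(C(F)(F)F)[n:5][c:6]1[N:1]=[N+:4]=[N-:3]>>Cn1cc(C(F)(F)F)[n:5]2[c:6]1[n:1][n:4][n:3]2`. The step drawn here, read from left to right, is an azide-tetrazole ring closure. The end of the chain reaches back to the ring: the N5-N3 bond forms. In the product, N5 and C6 belong to two five-membered rings, the old one and a new one made of N5, C6, N1, N4 and N3.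

The saddle point and the minima on both sides are optimised at B3LYP-D3(BJ)/def2-SVP, and every other level is a single point on those geometries. So we have questions to put to the calculation. How high is the barrier to this closure? How far does that number differ from level to level? And where does the product lie against the reactant? What follows is electronic energy at B3LYP-D3(BJ)/def2-SVP in the gas phase wherever nothing else is named, with each barrier counted from the reactant at its lowest located minimum.

We take the shifts before the heights. We begin with the level that changes the basis set alone: set against B3LYP-D3(BJ)/def2-SVP, B3LYP-D3(BJ)/6-31G(d)//B3LYP-D3(BJ)/def2-SVP lowers the barrier, counted from the reactant at its lowest located minimum, by 3.5 kcal/mol, both in electronic energy in the gas phase. Next we change both the functional and the basis set: set against B3LYP-D3(BJ)/def2-SVP, M06-2X/6-311+G(d,p)//B3LYP-D3(BJ)/def2-SVP raises the barrier, counted from the reactant at its lowest located minimum, by 1.7 kcal/mol, both in electronic energy in the gas phase. The remaining two levels share a basis set, and we take them in turn. For the first of the pair, set against B3LYP-D3(BJ)/def2-SVP, PBE0-D3(BJ)/def2-TZVP//B3LYP-D3(BJ)/def2-SVP lowers the barrier, counted from the reactant at its lowest located minimum, by 1.5 kcal/mol, both in electronic energy in the gas phase. For the second, set against B3LYP-D3(BJ)/def2-SVP, ωB97M-V/def2-TZVP//B3LYP-D3(BJ)/def2-SVP lowers the barrier, counted from the reactant at its lowest located minimum, by 2.0 kcal/mol, both in electronic energy in the gas phase.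

Now we write the heights on the board in that same order. In the calculation, with the saddle point and the minima on both sides kept as optimised at B3LYP-D3(BJ)/def2-SVP, the barrier in electronic energy above the reactant at its lowest located minimum in the gas phase comes to 27.6 kcal/mol at B3LYP-D3(BJ)/def2-SVP, 24.1 kcal/mol at B3LYP-D3(BJ)/6-31G(d), 29.4 kcal/mol at M06-2X/6-311+G(d,p), 26.2 kcal/mol at PBE0-D3(BJ)/def2-TZVP and 25.6 kcal/mol at ωB97M-V/def2-TZVP.

We turn to the two ends of the step, the reactant and the product. We start the column with a reaction energy of 14.9 kcal/mol in electronic energy between the separate, relaxed molecules of the two sides at B3LYP-D3(BJ)/def2-SVP in the gas phase. Beneath it we put a reaction energy of 10.9 kcal/mol in electronic energy between the separate, relaxed molecules of the two sides at B3LYP-D3(BJ)/6-31G(d)//B3LYP-D3(BJ)/def2-SVP in the gas phase. Then comes a reaction energy of 12.7 kcal/mol in electronic energy between the separate, relaxed molecules of the two sides at M06-2X/6-311+G(d,p)//B3LYP-D3(BJ)/def2-SVP in the gas phase. The next line carries a reaction energy of 9.6 kcal/mol in electronic energy between the separate, relaxed molecules of the two sides at PBE0-D3(BJ)/def2-TZVP//B3LYP-D3(BJ)/def2-SVP in the gas phase. We close the column with a reaction energy of 9.4 kcal/mol in electronic energy between the separate, relaxed molecules of the two sides at ωB97M-V/def2-TZVP//B3LYP-D3(BJ)/def2-SVP in the gas phase.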